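Put yourself in the forecaster's seat, with nothing in front of you but `C[N:3](C)[C:8](=[O:7])[C:6](O)=[CH2:2]` on the left and `C[N:3](C)[CH2:2][C:6](O)=[C:8]=[O:7]` on the right. The forecaster thought at once of a shift of the dimethylamino group from one end of a three-carbon unit to the other. You can read the bookkeeping off the drawings. N3 sits on the carbonyl carbon C8 in the reactant and on the methylene carbon C2 in the product. N3-C8 breaks and N3-C2 forms. Which atoms take part? N3, C8, C6 and C2, a ring of four atoms.

How did the forecaster get from there to a barrier? The forecaster reasoned that the amide bond from nitrogen to the carbonyl carbon would be costly to give up, since the nitrogen lone pair was thought to be shared with the carbonyl group. It reasoned that the hydroxyl group on C6 should push electrons toward C2, so that an incoming nitrogen lone pair would find no electrostatic help there. The forecaster judged the tight four-atom arrangement to be demanding in its own right. The forecaster concluded that the barrier should lie above the range of easy thermal reactions.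

And the look of the transition state? The forecaster assumed that a cumulated product would be less stable than the conjugated amide, so it expected a late saddle point. The new bond to C2 should then already be fairly short, and the old bond to C8 was expected to be stretched a little beyond the new one without being cleaved.

Now follow the calculation through the same questions, starting with the geometry. Where does nitrogen stand relative to C2 at the saddle point? The optimised structure has N3-C2 at 1.93 Å at the transition state, and the forecast of 1.90 Å for N3-C2 is 0.03 Å shorter than the calculated value and counts as a hit. For scale, the finished bond appears as N3-C2 at 1.45 Å at the product end of the path. What about the bond that nitrogen is leaving? It starts as N3-C8 at 1.36 Å at the reactant end of the path. At the saddle point the calculation gives N3-C8 at 1.54 Å at the transition state, and the forecast of 1.95 Å for N3-C8 is 0.41 Å longer than the calculated value.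

Lengths are one way to see how far a bond has come; bond orders are another. A word on terms: by bond order is meant the Wiberg bond order in the IAO basis, by charge the IAO charge, at B3LYP-D3(BJ)/def2-SVP. On that scale the calculation finds that N3-C2 has made 54% of its change in bond order at the transition state, while N3-C8 has made 35% of its change in bond order. The motion along the reaction coordinate can be asked the same thing. The saddle point carries a single imaginary frequency of 668i cm-1, and of the stretching of the two forming and breaking bonds in the imaginary mode, N3-C2 makes up 94%. The carbon skeleton has responded too, with C6-C2 with a bond order of 1.25 at the transition state and C8-C6 with a bond order of 1.32. If you average over the pair of bonds to nitrogen, the calculation says that the two forming and breaking bonds have made 45% of their change in bond order on average. On the position of the saddle point along the path: the blind forecast that the transition state would be late does not hold: the transition state is central.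

That leaves the height. You need the convention once: what follows is electronic energy at ωB97M-V/def2-TZVP on geometries from B3LYP-D3(BJ)/def2-SVP in the gas phase wherever nothing else is named, with each barrier counted from the minimum at the reactant end of the path. How much does the answer depend on the functional? The geometry level itself gives a barrier in electronic energy above the minimum at the reactant end of the path at B3LYP-D3(BJ)/def2-SVP in the gas phase that comes to 66.5 kcal/mol. A second functional on the same geometries gives a barrier in electronic energy above the minimum at the reactant end of the path at M06-2X/def2-TZVP//B3LYP-D3(BJ)/def2-SVP in the gas phase that comes to 67.9 kcal/mol. The product end of the path is placed by a reaction energy in electronic energy between the minima at the two ends of the path at ωB97M-V/def2-TZVP//B3LYP-D3(BJ)/def2-SVP in the gas phase that comes to 37.0 kcal/mol. The number to carry away for the climb itself is a barrier in electronic energy above the minimum at the reactant end of the path at ωB97M-V/def2-TZVP//B3LYP-D3(BJ)/def2-SVP in the gas phase that comes to 67.0 kcal/mol. On the barrier: the blind forecast of 48.0 kcal/mol for the barrier in electronic energy above the minimum at the reactant end of the path at ωB97M-V/def2-TZVP//B3LYP-D3(BJ)/def2-SVP in the gas phase lies 19.0 kcal/mol under the calculated value.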